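In `C=CC[N+:2](=[CH2:8])[O-:1].N#CC[CH:4]=[CH2:9]>>C=CC[N:2]1[CH2:8][C@@H:4](CC#N)[CH2:9][O:1]1`, the drawing places an allyl group on the nitrogen N2 of the first molecule, beside the oxygen O1 and the methylene carbon C8, and a cyanomethyl group on the alkene carbon C4 of the second, whose other alkene carbon, C9, is a terminal methylene. As drawn, from left to right, this step is a 1,3-dipolar cycloaddition of a nitrone to an alkene.

The first molecule on the left is the nitrone, with a formal positive charge on N2, a formal negative charge on O1, and a double bond from N2 to C8. The second is a nitrile, in which the methylene of the cyanomethyl group links the cyano group to C4. The right side holds one molecule, an isoxazolidine. Two bonds are new there: C8-C4 forms between the methylene carbon of the nitrone and the substituted alkene carbon, and O1-C9 forms between the oxygen of the nitrone and the terminal alkene carbon. C8-N2 drops to a single bond, and C4-C9 drops to a single bond. The five-membered ring runs O1, N2, C8, C4, C9 and back to O1. The formal charges of the nitrone are absent from the product, where N2 is a neutral ring nitrogen bearing the allyl group. C4 carries one hydrogen and the cyanomethyl group outside the ring and is a stereocentre, drawn with a single configuration.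

The two levels differ in how the energy is computed, not in the structures: the geometries are those of B3LYP-D3(BJ)/def2-SVP; by reaction energy is meant the difference between the separate, relaxed molecules of the two sides; the comparison is of electronic energies in the gas phase. At B3LYP-D3(BJ)/def2-SVP this step's reaction energy is -31.3 kcal/mol; at ωB97M-V/def2-TZVP it is -34.7 kcal/mol: a shift of -3.4 kcal/mol. Within the class, over 482 counted steps, the same change of level shifts the reaction energy by -3.8 kcal/mol in the median, by -6.0 kcal/mol to -2.4 kcal/mol in eight of ten; this step, one of those counted, lies inside that span. On a further step of the class, take 3.8 kcal/mol off its reaction energy at B3LYP-D3(BJ)/def2-SVP to estimate the one at ωB97M-V/def2-TZVP, usually to within 2.2 kcal/mol (how far that span reaches from its median); the margin is on the shift between the two levels alone, not on how accurate either level is. Worked on this step, -31.3 kcal/mol less 3.8 kcal/mol makes -35.1 kcal/mol; at ωB97M-V/def2-TZVP the calculation gives -34.7 kcal/mol, a gap of 0.4 kcal/mol, inside the margin.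

How often such an estimate holds was counted on some computed cases of the class; for further cases it may hold less often.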